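The bonds to make and break can be read straight off the drawing: `O=C(O)CCC/C=C1\C[C@H]2C[C@@H]([OH:7])[C@H](/C=N/OCc3ccccc3)[C@H]2C1.Cn1cc[n+:6]([C:3](C)=O)c1.CC(C)[C:5](=O)[O-:1]>>C[C:3](=O)[O:7][C@@H]1C[C@@H]2C/C(=C\CCCC(=O)O)C[C@@H]2[C@H]1/C=N/OCc1ccccc1.CC(C)[C:5](=O)[OH:1].Cn1cc[n:6]c1`. O7-C3 and H7-O1 form, while C3-N6 and O7-H7 break. What happens here is an acyl transfer from an acyl imidazolium ion to an alcohol, with a carboxylate taking the proton.

Now for what sits around those atoms. The substrate is built on two fused five-membered rings. O7 is the hydroxyl oxygen on one of those rings, and the ring carbon next to it carries the imine side chain with its benzyl ether end. The substrate also has a carboxylic acid at the end of its other chain, and that group comes through the drawing unchanged. C3 is the acetyl carbonyl carbon, carrying a methyl group and bonded to N6 of the methylimidazolium ring, and N6 bears the formal plus charge as drawn. O1 is a carboxylate oxygen of the isobutyrate, bonded to C5, and it bears the formal minus charge. In the products the acetyl group sits on O7, the former H7 sits on O1, and the methylimidazole comes away neutral.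

Those are the structures; the open questions concern the transition state. How much of C3-N6 remains there while O7-C3 forms? Where does H7 sit between O7 and O1?

Take the acetyl carbon. The calculation finds C3-N6 measuring 1.45 Å at the reactant end of the path and C3-N6 measuring 1.54 Å in the transition state. For the new bond at C3 there is O7-C3 measuring 1.81 Å in the transition state and O7-C3 measuring 1.36 Å at the product end of the path. Then the proton: the optimised structure shows O7-H7 of length 0.99 Å at the path's reactant end and O7-H7 measuring 1.16 Å at the saddle. On the receiving oxygen there is H7-O1 measuring 1.25 Å at the saddle and H7-O1 measuring 0.99 Å at the path's product end.

Now the bonding itself, where GFN2-xTB provided the Wiberg bond orders. The acetyl carbon shows a bond order of 0.42 for O7-C3 at the transition state and a bond order of 0.78 for C3-N6. The proton shows a bond order of 0.44 for O7-H7 and a bond order of 0.38 for H7-O1. On the carboxylate there is a bond order of 1.40 for C5-O1.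

How high is the climb, and where does the step finish? OrbMol v2 (a neural network potential) provided geometries and energies. The potential was fitted to ωB97M-V/def2-TZVPD. A small network trained on similar steps at the potential's target DFT level corrected the electronic energies. For the energies, the zero is the minimum on the reactant side, in gas-phase electronic energy; at the start of the path the molecules lie together as a single complex. The climb comes out as an 8.6 kcal/mol barrier. The computation returns an energy change of -15.8 kcal/mol between the path's two minima, the products staying together as one complex. Just one starting arrangement and conformer of the partners was followed. Zero-point energy is missing from the electronic energies, and a hydrogen moves in this step. Not drawn is a hydrogen bond at all three points, from a hydroxyl hydrogen that stays on its atom to an oxygen (one bond from C5). The path ends with the imidazole off the carbon, and a shallow adduct in between cannot be ruled out at the reference level.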